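Look at the reacting atoms in `CCC[C@H:7]([CH3:2])[N+:6](C)(C)[O-:1]>>CCC[CH:7]=[CH2:2].C[N:6](C)[OH:1]` and ask what sits on them. The step drawn here, read from left to right, is a Cope elimination. On the left stands an amine oxide: N6 carries a formal positive charge and two methyl groups, and O1 carries a formal negative charge. What is the fourth group on N6? It is C7, a stereocentre that bears a propyl chain, one hydrogen and the methyl carbon C2, and H2 is one of the three hydrogens on C2. Which bonds change? H2 passes from C2 to O1, so H2-C2 breaks and H2-O1 forms. C7-N6 breaks as well, and C2-C7 rises to a double bond. On the right you have two neutral molecules: the alkene, with C2 as its methylene end, and a dimethyl hydroxylamine. The barriers told here are electronic energies, all at B3LYP-D3(BJ)/def2-SVP; every barrier is taken from the reactant at its lowest located minimum; the geometries are those optimised in the gas phase, and a solvent model enters by single-point energies on them. This step's barrier stands at 17.9 kcal/mol in the gas phase and at 23.2 kcal/mol in a conductor-like polarizable continuum model of acetonitrile: a change of +5.3 kcal/mol. Looking at all 73 counted steps of this class, a median shift of +4.5 kcal/mol is found, and a span of +2.5 kcal/mol to +5.5 kcal/mol for eight of ten; this step, itself counted, lies within that span. Where a further step of this class comes in, the barrier in the gas phase plus 4.5 kcal/mol serves as the estimate of the one in the conductor-like model of acetonitrile, in most cases within 2.0 kcal/mol, the span's greatest distance from the median; such a margin leaves the continuum model's own error aside. This step's barrier by the rule is 17.9 kcal/mol plus 4.5 kcal/mol, which is 22.4 kcal/mol, beside 23.2 kcal/mol computed in the conductor-like model of acetonitrile, a distance of 0.8 kcal/mol, inside the margin; with nothing added the gap would be 5.3 kcal/mol.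

How often such an estimate holds was counted on some computed cases of the class; for further cases it may hold less often.

On the same geometries the more reliable ωB97M-V/def2-TZVP gives this step a gas-phase barrier of 27.0 kcal/mol.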